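`C[CH:6]=O.N/[N:9]=[CH:8]\N`

The bonds of this step change in a ring of four reacting atoms at the saddle point, C6, H6, N9 and C8, and the reaction as drawn is `C[CH:6]=O.N/[N:9]=[CH:8]\N>>C[C:6](=O)[C@@H:8](N)[NH:9]N`. Sorted by what happens to the bonds, this step stands with steps that start from two molecules, from a public data set, recomputed at one level, in which likewise a carbon-carbon bond forms, a hydrogen-nitrogen bond forms, a carbon-hydrogen bond breaks and a carbon-nitrogen double bond becomes a single bond. The sorting looks at the changing bonds and at which of them share an atom, at nothing beyond in the molecules; the members hold up to 10 non-hydrogen atoms.

One molecule is acetaldehyde, `C[CH:6]=O`. Its carbonyl carbon C6 carries a methyl group, a doubly bonded oxygen and the hydrogen H6. The other molecule, `N/[N:9]=[CH:8]\N`, is an open chain of four non-hydrogen atoms, three of them nitrogen, with the double bond C8-N9 in its middle. C8 carries a hydrogen and an amino group. N9 carries a second amino group through a nitrogen-nitrogen single bond, and it has no hydrogen of its own as drawn.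

In this one step, C6-H6 breaks and H6-N9 forms, which places the aldehyde hydrogen on N9. C6-C8 forms, joining the carbonyl carbon of acetaldehyde to the carbon of the double bond in the other molecule, and C8-N9 drops to a single bond. The two molecules end as the single product `C[C:6](=O)[C@@H:8](N)[NH:9]N`. In it, C6 is a ketone carbon bonded to C8. C8 bears the acetyl group, a hydrogen, an amino group and N9, four different groups, and it is drawn with a defined configuration. N9 bears the former H6, its amino group and C8.

In this class two molecules meet at the saddle point; level, geometries and harmonic frequencies: B3LYP-D3(BJ)/def2-SVP; ideal gases, 298.15 K, 1 atm each; barriers count from the separated molecules. A free energy of activation holds more than the electronic barrier: the changes in zero-point energy and thermal enthalpy, and the entropy change times minus the temperature. A correction of +12.9 kcal/mol leads from this step's barrier of 44.7 kcal/mol in electronic energy to 57.6 kcal/mol in free energy. By itself the entropy term is +14.1 kcal/mol: two molecules that moved freely are one unit at the saddle point, and that motion is now vibration. Four in five of 75 counted steps of the class show a correction from +7.4 kcal/mol to +11.2 kcal/mol, median +9.0 kcal/mol; this step's correction lies over that range. An estimate for a further step of the class: its electronic barrier and 9.0 kcal/mol on top, give or take 2.2 kcal/mol; at least four counted steps in five bear that out. The rule's answer for this step is 53.7 kcal/mol, the calculated barrier 57.6 kcal/mol; they part by 3.9 kcal/mol: outside the margin. B3LYP-D3(BJ)/def2-SVP puts this step's electronic barrier too low: on the same geometries ωB97M-V/def2-TZVP gives 53.6 kcal/mol.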